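Which orientation of the addition of `[N-]=[N+]=O` to `C#C[Si](C)(C)C` has the lower barrier, the one that puts the substituted carbon at oxygen or the one that puts it at nitrogen?

In `[N-:2]=[N+:7]=[O:5]` no group sits on N2 or O5: the terminal nitrogen N2 and the oxygen O5 are joined through the central nitrogen N7. In `C[Si](C)(C)[C:8]#[CH:6]` the trimethylsilyl group sits on C8, and C6, the other carbon of the triple bond, bears a hydrogen. N2 and O5 can each meet either alkyne carbon, so two pairings exist. The path with the substituted carbon at oxygen is `[N-:2]=[N+:7]=[O:5].C[Si](C)(C)[C:8]#[CH:6]>>C[Si](C)(C)[c:8]1[o:5][n:7][n:2][cH:6]1`, in which O5-C8 forms and N2-C6 forms, giving `C[Si](C)(C)c1cnno1`. The path with the substituted carbon at nitrogen is `[N-:2]=[N+:7]=[O:5].C[Si](C)(C)[C:8]#[CH:6]>>C[Si](C)(C)[c:8]1[n:2][n:7][o:5][cH:6]1`, in which O5-C6 forms and N2-C8 forms, giving `C[Si](C)(C)[c:8]1[cH:6][o:5][n:7][n:2]1`. Each path makes two new bonds, and no bond is drawn as breaking. Both products are rings of five atoms, and they differ in whether C8 stands next to O5 or next to N2.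

From the structures alone one would expect the silyl group to settle the matter. The forecaster reasoned that electropositive silicon would polarise the triple bond. It reasoned, probably mistakenly, that C6 would be the richer end of the filled pi system and that C8 would be the better acceptor; the usual polarity of a silylalkyne is the reverse. The forecaster assumed that nitrous oxide would react mainly as an electron acceptor, and that this pairing would work best with N2 on C6 and O5 on C8. The forecaster pictured the nitrogen-carbon bond running ahead of the other one, and that picture should leave positive character on C8 for the silyl group to support, though counting on that support was probably a mistake, as silicon mainly stabilises positive charge on the beta carbon, here C6. A silyl group near the small oxygen end should also have more room than one near the closely engaged nitrogen. The forecaster expected that the substituted carbon at oxygen path would have the lower barrier.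

What follows is electronic energy at ωB97M-V/def2-TZVP on geometries from B3LYP-D3(BJ)/def2-SVP in the gas phase, with each barrier counted from the separated molecules, wherever nothing else is named. On the two barriers, the blind forecast that the substituted carbon at oxygen path would have the lower barrier does not hold: the barrier in electronic energy above the separated molecules at ωB97M-V/def2-TZVP//B3LYP-D3(BJ)/def2-SVP in the gas phase on the substituted carbon at nitrogen path, 26.6 kcal/mol, and that on the substituted carbon at oxygen path, 27.1 kcal/mol, are about the same.

How far has each path come at its saddle point? At each transition state the reacting atoms form a ring of five atoms. By bond order is meant the Wiberg bond order in the IAO basis, at B3LYP-D3(BJ)/def2-SVP. The calculation locates the forming bonds at 2.23 Å for O5-C8 and 1.95 Å for N2-C6 at the transition state of the substituted carbon at oxygen path. O5-C8 has covered 22% of the way to its product bond order, and N2-C6 has covered 34% of the way to its product bond order. The rival orientation swaps the two carbons, and its optimised structure has 2.07 Å for O5-C6 and 2.06 Å for N2-C8 at the transition state of the substituted carbon at nitrogen path. O5-C6 has covered 26% of the way to its product bond order, and N2-C8 has covered 32% of the way to its product bond order. As for where the saddle points lie on the way to the products, the transition state is early in both paths.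

How far apart do the two barriers lie? The barrier in electronic energy above the separated molecules at ωB97M-V/def2-TZVP//B3LYP-D3(BJ)/def2-SVP in the gas phase of the substituted carbon at oxygen path and that of the substituted carbon at nitrogen path lie 0.5 kcal/mol apart, which counts as about the same. The substituted carbon at nitrogen path and the substituted carbon at oxygen path lie too close to name a winner.

The two products come next, and the reaction energy in electronic energy between the separate, relaxed molecules of the two sides at ωB97M-V/def2-TZVP//B3LYP-D3(BJ)/def2-SVP in the gas phase on the substituted carbon at nitrogen path, -39.4 kcal/mol, and that on the substituted carbon at oxygen path, -40.3 kcal/mol, are about the same. Finally, the barrier in electronic energy above the separated molecules at B3LYP-D3(BJ)/def2-SVP in the gas phase on the substituted carbon at nitrogen path, 21.1 kcal/mol, and that on the substituted carbon at oxygen path, 20.6 kcal/mol, are about the same.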